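The step has two reactants. One is an amine borane, `[BH3-:9][NH2+:8]COC`: nitrogen N8 bears a methoxymethyl group and two hydrogens, one of them named H8, and is bonded to boron B9, which bears three hydrogens, one of them named H9. As drawn, N8 carries a formal positive charge and B9 a formal negative charge. The other reactant is a ketone, `C[C:6](=[O:4])C(F)F`: its carbonyl carbon C6 bears a methyl group and a difluoromethyl group and is double-bonded to O4. The reaction as drawn is `COC[NH2+:8][BH3-:9].C[C:6](C(F)F)=[O:4]>>COC[NH:8][BH2:9].C[C@H:6](C(F)F)[OH:4]`. As drawn, from left to right, this step is a transfer of two hydrogens from an amine borane to a carbonyl group.

Comparing the two sides, H8 passes from N8 to O4, and H9 passes from B9 to C6. Two bonds form, H8-O4 and H9-C6, and two break, H8-N8 and B9-H9. C6-O4 drops to a single bond. In the alcohol `C[C@@H:6]([OH:4])C(F)F`, C6 bears the former H9, O4, the methyl group and the difluoromethyl group, four different substituents. In the other product, `[BH2:9][NH:8]COC`, N8 and B9 stay bonded to each other, and each has given up one hydrogen.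

Bond orders are Wiberg bond orders in the IAO basis. Energies are given in electronic energy at B3LYP-D3(BJ)/def2-SVP in the gas phase and a barrier is counted from the complex of the two partners, unless something else is named. Three things stay open: where the transition state lies on the path, how high it stands, and how far the four bonds have changed there. Where does the transition state lie? 39% of the stretch of the path in which the bonds change lies before the transition state. The atoms to look at there are H8 and H9, with the four bonds that hold them. 39% of the way along the stretch of the path in which the bonds change, the electronic energy at B3LYP-D3(BJ)/def2-SVP in the gas phase lies 6.4 kcal/mol above the complex of the two partners; H8-O4 measures 1.44 Å (bond order 0.24), H9-C6 measures 1.38 Å (0.41), H8-N8 measures 1.11 Å (0.65), B9-H9 measures 1.37 Å (0.51). How high is this saddle point? The climb comes out as a 6.4 kcal/mol barrier at B3LYP-D3(BJ)/def2-SVP in the gas phase, in electronic energy, above the complex of the two partners, and beside it stands a 10.6 kcal/mol barrier at ωB97M-V/def2-TZVP//B3LYP-D3(BJ)/def2-SVP in the gas phase, in electronic energy, above the complex of the two partners. How far have the four bonds changed at that point? The four forming and breaking bonds have made 36% of their change in bond order at the transition state, on average: by that measure (under 40% early, over 60% late) it is early; where it lies on the way, in per cent of the stretch, is another measure. The path has a single stage.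

Beyond the transition state, the bonds to look at are H8-O4 and H9-C6. 77% of the way along the stretch of the path in which the bonds change, the electronic energy at B3LYP-D3(BJ)/def2-SVP in the gas phase lies 9.7 kcal/mol below the complex of the two partners; H8-O4 measures 0.98 Å (bond order 0.76), H9-C6 measures 1.11 Å (0.81), H8-N8 measures 1.77 Å (0.11), B9-H9 measures 1.72 Å (0.11). The point at 77% of that stretch is not the path's end: its energy stands 17.0 kcal/mol above the minimum at the product end of the path. The step as a whole has a -26.7 kcal/mol reaction energy at B3LYP-D3(BJ)/def2-SVP in the gas phase, in electronic energy, between the minima at the two ends of the path.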